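`COC[C:5]1=[CH:10][C@H:8]2[CH2:9][CH2:2][C@@H:4]1[C:3](C#N)=[C:7]2C#N>>COC[c:5]1[cH:10][cH:8][c:7](C#N)[c:3](C#N)[cH:4]1.[CH2:9]=[CH2:2]`

`CC(C)O[C:5]1=[CH:10][C@H:8]2[CH2:9][CH2:2][C@@H:4]1[C:3](C#N)=[C:7]2C#N>>CC(C)O[c:5]1[cH:10][cH:8][c:7](C#N)[c:3](C#N)[cH:4]1.[CH2:9]=[CH2:2]`

One class holds both reactions shown: taken from left to right as drawn, either one is a retro-Diels-Alder loss of an alkene from a bicyclooctadiene to an arene.

Just one change between the two structures: the group on C5. The methoxymethyl member has a methoxymethyl group there, bound through its methylene carbon; the isopropoxy member has an isopropoxy group, bound through its oxygen.

Left-hand side, both members: one bicyclic molecule with bridgeheads C4 and C8. Three bridges join them: C5 and C10, double-bonded to each other; C3 and C7, also double-bonded, each with a cyano group; and the two methylene carbons C2 and C9. Right-hand side: two molecules. One is the arene, its ring running through C5, C10, C8, C7, C3 and C4. The other is ethene, made of C2 and C9.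

Two bonds are gone: C8-C9 and C4-C2. No pair of atoms unbonded on the left is bonded on the right. C2-C9 rises to a double bond. C8-C10, C8-C7, C5-C4 and C4-C3 gain double-bond character, while C10-C5 and C3-C7, drawn double on the left, become arene ring bonds.

Where the group sits: on the left, on C5, an atom of C5-C4 and C10-C5, next to bridgehead C4 and two bonds from bridgehead C8, with C10 between. On the right, on the arene carbon C5, flanked by C4 and C10, with C2 and C9 in the separate ethene.

A reaction energy is, for both members, the difference between the separate, relaxed molecules of the two sides, left-hand side subtracted from right-hand side; only the medium changes; the reaction energies stay electronic and at B3LYP-D3(BJ)/def2-SVP; two reaction energies within 1.0 kcal/mol of each other are too close to call; otherwise the more negative one is named as the lower; the same structures, those optimised in the gas phase, are used in both media.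

Taken in the gas phase, the reaction energy is 5.0 kcal/mol in the methoxymethyl member's case and 3.8 kcal/mol in the isopropoxy member's: a difference of 1.2 kcal/mol, and the isopropoxy member lies lower.

In a conductor-like polarizable continuum model of acetonitrile the methoxymethyl member shows a reaction energy of 3.6 kcal/mol, the isopropoxy member one of 1.8 kcal/mol; the isopropoxy member's reaction energy is the lower of the two, by 1.8 kcal/mol.

On paper, the isopropoxy member's reaction forwards and the methoxymethyl member's backwards add up to an exchange, whose energy is the isopropoxy member's reaction energy less the methoxymethyl member's.

The methoxymethyl member's reaction energy shifts by -1.4 kcal/mol between the gas phase and the conductor-like model of acetonitrile; the isopropoxy member's shifts by -2.0 kcal/mol; the difference between the two changes by 0.6 kcal/mol, from -1.2 kcal/mol to -1.8 kcal/mol.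

For 62 pairs from 62 reactions of the class, a pair's difference changes by a median of 0.2 kcal/mol, against 1.3 kcal/mol for a reaction energy alone, both as sizes; in eight pairs out of ten the change is 0.5 kcal/mol or less; 26 pairs can be ranked in the gas phase, and in the conductor-like model of acetonitrile the ranking is unchanged in 22, reversed in none and lost, as too close, in 4; this pair was itself counted.

Given a further pair from this class, carry the difference in the gas phase over unchanged; eight times out of ten the difference in the conductor-like model of acetonitrile lies within 0.5 kcal/mol of that; of the 26 ranked pairs the ranking survives in 22; one reaction energy alone shifts by 1.3 kcal/mol in the median, at least double the 0.2 kcal/mol of a difference; what is measured is the change of medium, not the error of the continuum model.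

For this pair the rule is off by 0.6 kcal/mol, a miss outside the 0.5 kcal/mol that covers eight pairs in ten; the ranking is the same both times: the isopropoxy member lies lower in the gas phase and in the conductor-like model of acetonitrile.

How often such an estimate holds was counted on some computed cases of the class; for further cases it may hold less often.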